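`CC(=O)[C:4]1=[N:6][C@H:8](C)[CH2:5]1`

Which of the bonds C5-C8, C5-C4, N6-C8 and C4-N6 are made and which are broken in `CC(=O)[C:4]1=[N:6][C@H:8](C)[CH2:5]1>>CC(=O)[C:4](/[N:6]=[CH:8]\C)=[CH2:5]`? The step drawn here, read from left to right, is a four-electron ring opening of a 1-azetine.

What is the starting molecule? It is `CC(=O)[C:4]1=[N:6][C@H:8](C)[CH2:5]1`, a four-membered ring of C4, N6, C8 and C5. C4 and N6 share the one double bond of the ring. The other three ring bonds, N6-C8, C8-C5 and C5-C4, are single as drawn.

What is the product? It is `[CH2:5]=[C:4](/[N:6]=[CH:8]\C)C(C)=O`, an open chain with no ring left in it. Its four atoms run in the order C5, C4, N6, C8, with a double bond at each end of the chain and a single bond between C4 and N6 in the middle.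

Which bond is lost? C5-C8 breaks, and the ring opens between the methylene carbon C5 and the carbon C8. No new bond forms between atoms that were apart, and the same four atoms stay linked in the same sequence.

What becomes of the other three bonds? C5-C4 rises to a double bond. N6-C8 rises to a double bond. C4-N6 drops to a single bond. The four electrons of this step are the pair in C5-C8 and one of the two pairs in C4-N6.

What do the four atoms carry? C4 bears the acetyl group on both sides of the arrow, and it has no hydrogen. Its neighbour in that group is a carbonyl carbon with a methyl group of its own. N6 bears nothing beyond its bonds to C4 and C8. C8 bears one hydrogen and one methyl group, and in the reactant it is a stereocentre as drawn. In the product the same hydrogen and methyl group sit on C8 as a doubly bonded carbon, and the stereocentre is gone. C5 bears two hydrogens, as a ring methylene on the left and as a methylene end on the right.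

Counted from the minimum at the reactant end of the path, the energies are electronic, at B3LYP-D3(BJ)/def2-SVP in the gas phase; how far a bond has come is measured by the share made of its change in Wiberg bond order from end to end of the path. The step has a barrier of 37.6 kcal/mol and a reaction energy of -6.3 kcal/mol. The saddle point has C5-C8 at 2.16 Å (bond order 0.55).

The 284 steps of its class, computed alike, have a median of 46% for how far the breaking bond has come at the saddle point, and eight of ten lie between 44% and 50%; here it is 47%: this step lies inside that span. Halved at the median of their reaction energies, -6.2 kcal/mol, these steps show a median of 45% at the saddle points of the more downhill half and of 47% in the other half: in this class the bonds have come less far at the saddle points of the more downhill steps; this step is of the more downhill half. Beside two other classes computed alike, from the most downhill on, each with its median reaction energy and the median of how far the bonds have come at its saddle points: 223 steps of the kind a 1,3-dipolar cycloaddition of a nitrone to an alkyne: -43.3 kcal/mol, 31%; 415 steps of the kind a 1,3-dipolar cycloaddition of a nitrone to an alkene: -20.9 kcal/mol, 39%; this step's own class, 284 steps: -6.2 kcal/mol, 46%. Eight of ten or more of the steps of this step's class keep within 4 points of its median; allow for as much on a next step of the class; less far the more downhill that next step is.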